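The forecaster thought at once of two oxygens that would have to trade places. I start where it started, with `C[O:4][CH2:8][CH:6](N)[O:3]O` on one side and `C[O:4][CH:6](N)[CH2:8][O:3]O` on the other. I read the structures myself. C6 carries the amino group and the hydroperoxy oxygen O3. C8 is the methylene carbon next to it and carries the methoxy oxygen O4. In the product the two oxygens have swapped carbons. C6-O3 breaks and C8-O4 breaks. C6-O4 forms and C8-O3 forms. The reacting atoms are C6, C8, O3 and O4, a ring of four atoms at the transition state. Nothing else in the drawing moves.

Now the forecaster's chain of thought, kept short. The forecaster reasoned that both oxygens would have to bridge the two carbons in the same event. It reasoned that two strong carbon-oxygen single bonds would be stretched while only weak new bonds came in return. It expected poor overlap for the oxygen lone pairs in so tight a ring. The forecaster thought the amino group could ease the departure of O3 somewhat, and it thought the peroxide oxygen would leave reasonably well. The barrier should all the same be beyond the reach of thermal chemistry, in the forecaster's view.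

On the place of the saddle point, the forecaster argued from balance. It expected the swap to cost next to nothing in energy overall, and it judged the two migrating groups to be alike. A transition state in the middle of the path should follow, it concluded. It pictured O3 about equally distant from its old carbon and its new one. The forecaster guessed the breaking contact to C6 would be the slightly shorter of the two, on the mistaken premise that the amino group should make C6 reluctant to let the bridging oxygen go; in fact the nitrogen lone pair helps that oxygen leave.

That is the forecast. I move to the geometry, bond by bond.

I take the starting lengths as my reference. The optimised reactant has C6-O3 at 1.44 Å at the reactant end of the path and C8-O4 at 1.40 Å. Ordinary single bonds, both. Now I follow O3 to the saddle point. Its new contact comes out as C8-O3 at 1.97 Å at the transition state. On this distance, the forecast of 2.00 Å for C8-O3 came out 0.03 Å too long, which counts as a hit. I commit to that and turn to the bond O3 is leaving. The saddle point shows C6-O3 at 2.32 Å. The forecast of 1.92 Å for C6-O3 came out 0.40 Å too short.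

Next the other oxygen. For O4 the calculation finds C8-O4 at 1.79 Å and C6-O4 at 2.06 Å. I set the two breaking bonds side by side: C8-O4 at the transition state, 1.79 Å, is shorter than C6-O3, 2.32 Å.

Lengths are one measure. I want to know how far each bond has come in its own terms. A convention is needed: bond orders are Wiberg bond orders in the IAO basis and charges are IAO charges, at B3LYP-D3(BJ)/def2-SVP. With that fixed, C6-O3 has made 89% of its change in bond order at the transition state, and C8-O4 has made 52% of its change in bond order. For the forming pair, C8-O3 has made 35% of its change in bond order, and C6-O4 has made 24% of its change in bond order. The spread among the four is expressed as a synchronicity of 0.73 at the transition state. And the sequence on the way up? Along the path C8-O4 lags behind C6-O3, and along the path C6-O3 changes before C6-O4. Still, along the path the bonds change in one stage.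

Where does all that put the saddle point on the path? On average the four forming and breaking bonds stand at 50% of their change in bond order at the transition state. Regarding its position, the blind forecast that the transition state would be central holds: the saddle point is central.

A look at the oxygens before the energy. O3 goes from O3 with a charge of -0.26 e at the reactant end of the path to O3 with a charge of -0.45 e at the transition state. C6, which it leaves, goes from C6 with a charge of 0.18 e at the reactant end of the path to C6 with a charge of 0.18 e at the transition state.

Only the energies remain. The convention comes in here: barriers are counted from the minimum at the reactant end of the path; unless something else is named they are given in electronic energy, in the gas phase, at ωB97M-V/def2-TZVP//B3LYP-D3(BJ)/def2-SVP. The two ends of the path are separated by a 2.0 kcal/mol reaction energy in electronic energy between the minima at the two ends of the path at ωB97M-V/def2-TZVP//B3LYP-D3(BJ)/def2-SVP in the gas phase. How high is the climb between them? I check the other two levels to begin with. The geometry level itself yields a barrier of 65.2 kcal/mol in electronic energy above the minimum at the reactant end of the path at B3LYP-D3(BJ)/def2-SVP in the gas phase. A second functional on the same structures yields a barrier of 73.6 kcal/mol in electronic energy above the minimum at the reactant end of the path at M06-2X/def2-TZVP//B3LYP-D3(BJ)/def2-SVP in the gas phase. The reference value for this four-atom ring is a barrier of 69.2 kcal/mol in electronic energy above the minimum at the reactant end of the path at ωB97M-V/def2-TZVP//B3LYP-D3(BJ)/def2-SVP in the gas phase. Against that number, the blind forecast of 60.0 kcal/mol for the barrier in electronic energy above the minimum at the reactant end of the path at ωB97M-V/def2-TZVP//B3LYP-D3(BJ)/def2-SVP in the gas phase came out 9.2 kcal/mol too low.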